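`C[Si](C)(C)C[n:7]1[n:1][c:5](C)[o:4][c:3]1=O>>C[Si](C)(C)C[N-:7][N+:1]#[C:5]C.O=[C:3]=[O:4]`

`C[c:5]1[n:1][n:7](-c2ccccc2)[c:3](=O)[o:4]1>>C[C:5]#[N+:1][N-:7]c1ccccc1.O=[C:3]=[O:4]`

The two reactions shown share their class: either one, taken from left to right as drawn, is a loss of carbon dioxide from a 1,3,4-oxadiazol-2(3H)-one to a nitrile imine.

Same core in both: in the (trimethylsilyl)methyl member and in the phenyl member alike, the left-hand side is a single molecule, a five-membered ring of N7, N1, C5, O4 and C3, with a methyl group on C5 and an exocyclic oxygen on C3. The right-hand side is two molecules: carbon dioxide, which holds C3, O4 and that exocyclic oxygen, and an open-chain nitrile imine with the atoms C5, N1 and N7 in a row, a positive charge on N1 and a negative charge on N7. Two bonds break, C5-O4 and N7-C3, so the ring is gone on the right. No bond forms between atoms that are unbonded on the left. C3-O4 rises to a double bond. C5-N1 rises to a triple bond, from the double bond drawn in the ring.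

The one group that changes is the one on N7: a (trimethylsilyl)methyl group in the (trimethylsilyl)methyl member, a phenyl ring in the phenyl member. It sits directly on N7 on both sides, so right on an atom whose bond to C3 breaks. On the left N7 is a ring atom; on the right it is the negatively charged end of the chain. In the (trimethylsilyl)methyl member the methylene carbon is the atom on N7, with silicon one atom further off. In the phenyl member a ring carbon is the atom on N7.

A reaction energy is, for both members, the difference between the separate, relaxed molecules of the two sides, left-hand side subtracted from right-hand side; neither the level nor the medium changes: each number is a reaction energy at B3LYP-D3(BJ)/def2-SVP in the gas phase; structures are not part of the comparison: reactants and products are those of B3LYP-D3(BJ)/def2-SVP, and so are the harmonic frequencies; which member has the lower, that is the more negative, reaction energy is said only for differences above 1.0 kcal/mol; in the free energies the temperature is 298.15 K and each molecule is an ideal gas at 1 atm; two product molecules have more free motion than the one reactant had, and only the free energy counts that gain of entropy.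

The (trimethylsilyl)methyl member has a reaction energy of 50.4 kcal/mol in electronic energy, the phenyl member one of 44.8 kcal/mol; the phenyl member's reaction energy is the lower of the two, by 5.6 kcal/mol.

In free energy, 34.0 kcal/mol is computed as the reaction energy of the (trimethylsilyl)methyl member, 28.4 kcal/mol as that of the phenyl member; the difference comes to 5.6 kcal/mol, and the lower value belongs to the phenyl member.

The phenyl member's reaction energy less the (trimethylsilyl)methyl member's equals the energy of an exchange on paper, in which the phenyl member's reaction runs forwards and the (trimethylsilyl)methyl member's backwards.

On going from electronic energy to free energy the reaction energy of the (trimethylsilyl)methyl member shifts by -16.4 kcal/mol, the one of the phenyl member by -16.4 kcal/mol: the difference stays at -5.6 kcal/mol, the same to the tenth.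

From 41 reactions of this class 86 pairs were formed and counted: a reaction energy shifts by 16.4 kcal/mol in the median, a difference by 0.3 kcal/mol (sizes only); eight in ten differences change by 0.7 kcal/mol at most; of 49 pairs with a lower member in electronic energy, that member is still the lower in free energy in 44, the other one in none, and the call is too close in 5; this pair was itself counted.

In the case of one more pair from this class, the difference in free energy can be put equal to the one in electronic energy, a rule that is off by 0.7 kcal/mol or less eight times out of ten; in 44 of the 49 ranked pairs the lower member stays the same; one reaction energy alone shifts by 16.4 kcal/mol in the median, at least double the 0.3 kcal/mol of a difference; whether the harmonic treatment is right in itself, these counts do not say.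

The rule holds exactly here: the difference is the same to the tenth at both settings; the phenyl member stays the lower member, in electronic energy and in free energy.

How often such an estimate holds was counted on some computed cases of the class; for further cases it may hold less often.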